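Before any calculation, look at what sits on the atoms that have to react. One partner is the azomethine ylide `C=C/[CH:3]=[N+:2](/C)[CH2-:8]`. Its nitrogen N2 carries a methyl group, C3 on one side of it carries a vinyl group, and C8 on the other side is a bare methylene end. The other partner is the alkyne `c1cncc([C:7]#[CH:4])c1`. Here C7 carries the pyridine ring, and C4 is the terminal carbon with its hydrogen.

Each end of the ylide has to find an end of the alkyne, and a ring of five atoms closes through N2. There are two ways of lining the partners up. The first is drawn as `C=C/[CH:3]=[N+:2](/C)[CH2-:8].c1cncc([C:7]#[CH:4])c1>>C=C[C@@H:3]1[N:2](C)[CH2:8][CH:4]=[C:7]1c1cccnc1`. There C3-C7 and C8-C4 form, the vinyl-bearing carbon meets the pyridine-bearing carbon, and this is the substituted carbon at substituted carbon path, with the product `C=C[C@H]1C(c2cccnc2)=CCN1C`. The second is drawn as `C=C/[CH:3]=[N+:2](/C)[CH2-:8].c1cncc([C:7]#[CH:4])c1>>C=C[C@@H:3]1[N:2](C)[CH2:8][C:7](c2cccnc2)=[CH:4]1`. There C3-C4 and C8-C7 form, the vinyl-bearing carbon meets the terminal carbon, and this is the substituted carbon at unsubstituted carbon path, with the product `C=C[C@H:3]1[CH:4]=[C:7](c2cccnc2)[CH2:8][N:2]1C`. On both paths C3-N2 drops to a single bond, and the triple bond of the alkyne ends up as the double bond of the ring. The two products carry the same groups and differ in where the pyridine ring stands.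

The forecaster reasoned that the pyridine ring would make the alkyne a modest electron acceptor. It pictured the filled orbital of the ylide meeting the empty orbital of the alkyne. The forecaster expected that the empty orbital would be concentrated at C4. It expected that the vinyl group would dilute the filled orbital at C3 and leave the largest coefficient on C8. The forecaster reasoned that large should pair with large, bringing C8 to C4. The forecaster thought that the first path would pay something for setting the two substituted carbons next to each other. It judged that the orbital match should still decide the matter at a reduced margin. The forecaster expected that the substituted carbon at substituted carbon path would have the lower barrier, and it guessed a figure for the gap.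

Here the level is ωB97M-V/def2-TZVP//B3LYP-D3(BJ)/def2-SVP in the gas phase, energies are told in electronic energy and a barrier is measured from the separated molecules, save where something else is named. On the barriers, the blind forecast that the substituted carbon at substituted carbon path would have the lower barrier holds: the barrier in electronic energy above the separated molecules at ωB97M-V/def2-TZVP//B3LYP-D3(BJ)/def2-SVP in the gas phase on the substituted carbon at substituted carbon path, -1.5 kcal/mol, is lower than that on the substituted carbon at unsubstituted carbon path, 0.8 kcal/mol. The blind forecast of 1.5 kcal/mol for the gap by which the substituted carbon at substituted carbon path would lie below the other, both barriers taken in electronic energy above the separated molecules at ωB97M-V/def2-TZVP//B3LYP-D3(BJ)/def2-SVP in the gas phase, came out 0.8 kcal/mol too small, which counts as a hit.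

The substituted carbon at substituted carbon path is favoured over the substituted carbon at unsubstituted carbon path, of the paths computed, and the barrier in electronic energy above the separated molecules at ωB97M-V/def2-TZVP//B3LYP-D3(BJ)/def2-SVP in the gas phase of the substituted carbon at unsubstituted carbon path lies 2.3 kcal/mol above that of the substituted carbon at substituted carbon path.

What do the two saddle points look like? Bond orders are Wiberg bond orders in the IAO basis, at B3LYP-D3(BJ)/def2-SVP. Measuring across the forming ring on the one path, C8-C4 at the transition state of the substituted carbon at substituted carbon path, 2.35 Å, is shorter than C3-C7, 2.86 Å. Across the ring on the other, C8-C7 at the transition state of the substituted carbon at unsubstituted carbon path, 2.48 Å, is longer than C3-C4, 2.36 Å. How evenly are the two new bonds forming? The synchronicity at the transition state of the substituted carbon at substituted carbon path, 0.52, is smaller than that at the transition state of the substituted carbon at unsubstituted carbon path, 0.89. And how far have they come? The mean share of their change in bond order that the two forming bonds have made at the transition state of the substituted carbon at unsubstituted carbon path, 21%, is larger than that at the transition state of the substituted carbon at substituted carbon path, 15%, and the transition state is early in both paths.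

Now the two products, once the ring is closed: the reaction energy in electronic energy between the separate, relaxed molecules of the two sides at ωB97M-V/def2-TZVP//B3LYP-D3(BJ)/def2-SVP in the gas phase on the substituted carbon at substituted carbon path, -82.7 kcal/mol, and that on the substituted carbon at unsubstituted carbon path, -82.7 kcal/mol, are about the same. One last pair of barriers belongs beside the others: the barrier in electronic energy above the separated molecules at B3LYP-D3(BJ)/def2-SVP in the gas phase on the substituted carbon at substituted carbon path, -6.4 kcal/mol, is lower than that on the substituted carbon at unsubstituted carbon path, -1.4 kcal/mol.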